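One group is swapped and nothing else. The aldehyde `[O:3]=[CH:9]C(F)F` carries a difluoromethyl group on C9, a carbon bearing two fluorines and one hydrogen. The aldehyde `O=Cc1ccccc1Cl` carries a 2-chlorophenyl group in that same place, a benzene ring with chlorine on the carbon next to the point of attachment. Both aldehydes meet the same partner, `COc1ccoc1`, a five-membered ring with one oxygen in it and a methoxy group on one carbon.

Drawn with labels, the difluoromethyl case is `CO[c:1]1[cH:4][cH:5]o[cH:8]1.FC(F)[CH:9]=[O:3]>>CO[C:1]1=[CH:4][C@H:5]2O[C@@H:8]1[C@@H:9](C(F)F)[O:3]2`. Reading across the arrow, two bonds form. C8-C9 joins a ring carbon next to the ring oxygen to the aldehyde carbon. C5-O3 joins the other carbon next to the ring oxygen to the aldehyde oxygen. C9-O3 drops to a single bond, and C1-C4 rises to a double bond in the product, the carbon that keeps the methoxy group being C1. The swapped group therefore stands directly on a reacting atom, C9, which gains a bond, and one atom away from O3, which gains a bond too.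

That position raises three plain questions. How high is the barrier with each group? How far has each new bond come at the transition state? Where does the step end?

Energies come in here, and the setting, unless another is named: electronic energy, ωB97M-V/def2-TZVP//B3LYP-D3(BJ)/def2-SVP, the gas phase, with a barrier measured from the separated molecules. For this pair of aldehydes, from the difluoromethyl member to the 2-chlorophenyl member the barrier in electronic energy above the separated molecules at ωB97M-V/def2-TZVP//B3LYP-D3(BJ)/def2-SVP in the gas phase goes up by 4.1 kcal/mol, from 11.3 kcal/mol to 15.4 kcal/mol.

Now the transition states, one bond at a time, and by bond order is meant the Wiberg bond order in the IAO basis, at B3LYP-D3(BJ)/def2-SVP. The new bond on the carbon that holds the swapped group is C8-C9. How does it stand against the bond at the oxygen? At the transition state of the difluoromethyl member, C8-C9 is further along than C5-O3. In the other structure, at the transition state of the 2-chlorophenyl member, C5-O3 is less advanced than C8-C9. Set side by side, the two members are about the same in the mean share of their change in bond order that the two forming bonds have made and the share of its change in bond order that C8-C9 has made, all at the transition state.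

The remaining bond to look at is C5-O3, at the far end of the aldehyde unit. Here the share of its change in bond order that C5-O3 has made at the transition state of the difluoromethyl member, 33%, is smaller than that at the transition state of the 2-chlorophenyl member, 40%.

How evenly do the two new bonds grow in each structure? The calculation has it that the synchronicity at the transition state of the difluoromethyl member, 0.67, is smaller than that at the transition state of the 2-chlorophenyl member, 0.77. As for the place of the saddle point along the path, the transition state is central in both members.

Then the far end of the step, the finished product with both new bonds in place, where the reaction energy in electronic energy between the separate, relaxed molecules of the two sides at ωB97M-V/def2-TZVP//B3LYP-D3(BJ)/def2-SVP in the gas phase for the 2-chlorophenyl member, -5.8 kcal/mol, is higher than that for the difluoromethyl member, -9.5 kcal/mol.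

The barriers can be set side by side once more, from the calculation on the geometries themselves: the barrier in electronic energy above the separated molecules at B3LYP-D3(BJ)/def2-SVP in the gas phase for the 2-chlorophenyl member, 14.3 kcal/mol, is higher than that for the difluoromethyl member, 8.0 kcal/mol.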